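`c1ccc([C:2]2=[CH:5][CH:3]=[CH:8][C@@H:4]2[SiH3:7])nc1`

How does the silyl group get from C4 to C8 in `c1ccc([C:2]2=[CH:5][CH:3]=[CH:8][C@@H:4]2[SiH3:7])nc1>>c1ccc([C:2]2=[CH:4][C@@H:8]([SiH3:7])[CH:3]=[CH:5]2)nc1`, and how high is the barrier of that step?

Si7-C8 has to be made and Si7-C4 has to be broken. The step drawn here, read from left to right, is a [1,5]-sigmatropic shift of a silyl group around a cyclopentadiene ring.

Let us begin with the reactant and go round it slowly. Its cyclopentadiene ring is a ring of five carbons, and they run C2, C5, C3, C8, C4 and back to C2. Two double bonds are drawn in that ring, C5-C2 and C8-C3, and C3-C5 joins them as a single bond. C4 is the one saturated ring carbon. It is bonded to C2 and C8, and it bears a hydrogen and the silyl group, which is silicon Si7 with three hydrogens. C5, C3 and C8 each bear one hydrogen. C2 bears no hydrogen; it carries a pyridine ring, attached through the carbon next to the pyridine nitrogen.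

Now the changes, all in the same step. Si7-C8 forms and Si7-C4 breaks. C8-C3 drops to a single bond, and C5-C2 drops to a single bond. C4-C2 rises to a double bond, and C3-C5 rises to a double bond. No bond of the pyridine ring changes, and no hydrogen passes from one atom to another.

In the product, `[SiH3:7][C@H:8]1[CH:3]=[CH:5][C:2](c2ccccn2)=[CH:4]1`, the saturated ring carbon is C8, bearing a hydrogen and the silyl group, while C4 bears a single hydrogen and C2 keeps the pyridine ring. Each structure has one stereocentre: C4 in the reactant and C8 in the product.

Barriers from the reactant at its lowest located minimum, in electronic energy, in the gas phase, on geometries optimised at B3LYP-D3(BJ)/def2-SVP. From B3LYP-D3(BJ)/def2-SVP to B3LYP-D3(BJ)/def2-TZVP this step's barrier goes from 15.1 kcal/mol to 14.6 kcal/mol: by -0.5 kcal/mol. Of its class 212 steps are computed alike: for them that move has a median of -0.1 kcal/mol, and eight of ten lie between -0.5 kcal/mol and +0.3 kcal/mol: this step lies at the lower edge of that span. Between B3LYP-D3(BJ)/def2-SVP and B3LYP-D3(BJ)/def2-TZVP the class's median move is small, -0.1 kcal/mol: on a next step of this class computed alike it is the allowance that counts: 0.4 kcal/mol around the barrier at B3LYP-D3(BJ)/def2-SVP with the median added, as in eight of ten or more of these steps. For this step the sum is 15.0 kcal/mol and the barrier at B3LYP-D3(BJ)/def2-TZVP 14.6 kcal/mol: 0.4 kcal/mol apart, within the allowance.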